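In `[CH:3]#[N+:1][NH-:5].Cc1cccc(/[CH:4]=[N:6]/C)c1>>Cc1cccc([C@@H:4]2[NH:5][N:1]=[CH:3][N:6]2C)c1`, two new bonds have to be made, C3-N6 and N5-C4. As drawn, C3-N1 goes from a triple bond to a double bond, and N6-C4 drops to a single bond. The product is a five-membered ring. The step drawn here, read from left to right, is a 1,3-dipolar cycloaddition of a nitrile imine to an imine. Partner A is `[CH:3]#[N+:1][NH-:5]`, which bears N1, C3 and N5, and partner B is `C/[N:6]=[CH:4]/c1cccc(C)c1`, which bears C4 and N6. On partner A, C3 and N5 each carry a hydrogen, N1 holds the formal positive charge and N5 the formal negative one. On partner B, C4 carries a hydrogen and a benzene ring with a methyl group on it, and N6 carries a methyl group. So the two ends of partner A, C3 and N5, have to reach N6 and C4.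

How long are the two new bonds at the transition state? The optimised structure has 2.06 Å for C3-N6 and 2.60 Å for N5-C4 at the transition state. The product has C3-N6 measuring 1.39 Å at the product end of the path and N5-C4 measuring 1.47 Å. Charges are IAO charges and bond orders are Wiberg bond orders in the IAO basis, at B3LYP-D3(BJ)/def2-SVP. Which of the two has come further? The calculation finds C3-N6 with a bond order of 0.33 at the transition state and N5-C4 with a bond order of 0.11. The old bonds stand with C3-N1 with a bond order of 2.01, N6-C4 with a bond order of 1.70 and N1-N5 with a bond order of 1.47. Counted as progress, C3-N6 has made 29% of its change in bond order, and N5-C4 has made 11% of its change in bond order. Along the path N5-C4 lags behind C3-N6. What motion carries the system across the top? The transition state has a single imaginary frequency of 306i cm-1, and of the stretching of the two forming bonds in the imaginary mode, C3-N6 makes up 87%. Where does this point lie between the two ends of the path? The saddle point is early. Is there an intermediate to stop at on the way? The path runs in two stages through a single transition state, with no minimum between them. Which partner gives electrons in this encounter? Partner B has given up 0.11 e of charge at the transition state.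

Now the height of the climb. The level is B3LYP-D3(BJ)/def2-TZVP//B3LYP-D3(BJ)/def2-SVP in the gas phase and the energies are given in electronic energy, unless something else is named; a barrier is counted from the separated molecules. The calculation gives a barrier of 5.5 kcal/mol in electronic energy above the separated molecules at B3LYP-D3(BJ)/def2-TZVP//B3LYP-D3(BJ)/def2-SVP in the gas phase. What does it cost to bend each partner into shape? The electronic distortion energy of partner B at B3LYP-D3(BJ)/def2-SVP in the gas phase, 2.8 kcal/mol, is smaller than that of partner A, 13.9 kcal/mol. Against those costs stands an electronic interaction energy of -13.5 kcal/mol between the two distorted partners at the transition state at B3LYP-D3(BJ)/def2-SVP in the gas phase. Where does the step end? The computed step closes with a -49.5 kcal/mol reaction energy in electronic energy between the separate, relaxed molecules of the two sides at B3LYP-D3(BJ)/def2-TZVP//B3LYP-D3(BJ)/def2-SVP in the gas phase. B3LYP-D3(BJ)/def2-TZVP puts this step's reaction energy too high: on the same geometries ωB97M-V/def2-TZVP gives -61.2 kcal/mol.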